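Question: for the reaction `C[Si](C)(C)/[C:7](=[CH:2]/[C:4](C)=[CH2:9])[CH3:5]>>C[Si](C)(C)[C:7]([CH:2]=[C:4](C)[CH3:9])=[CH2:5]`, which bonds change, where does the transition state lie and how high is the barrier?

C5 is a methyl carbon that carries H5, and it sits on C7. C7 also bears the trimethylsilyl group and is double-bonded to C2. C2 carries a single hydrogen and is joined to C4, which bears a methyl group and the methylene end C9. The chain that carries the change therefore runs C5, C7, C2, C4, C9. In the drawn product the former H5 stands on C9, so the H5-C5 bond breaks and the H5-C9 bond forms. C5-C7 rises to a double bond and C2-C4 rises to a double bond. C7-C2 drops to a single bond and C4-C9 drops to a single bond.

The step drawn here, read from left to right, is a [1,5]-sigmatropic hydrogen shift.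

The forecaster judged the trimethylsilyl group and the methyl group on C4 to matter little to the shift. The forecaster assumed that reactant and product would lie close in energy. The forecaster concluded that the transition state would lie near the middle of the path, with the two bond changes equally developed. The forecaster reasoned that the barrier would have to pay for carrying the hydrogen across the chain into a cyclic arrangement. One smooth rise and fall through a single transition state was expected.

For the path, energies are given in electronic energy at B3LYP-D3(BJ)/def2-SVP in the gas phase and a barrier is counted from the minimum at the reactant end of the path, unless something else is named. Bond orders are Wiberg bond orders in the IAO basis and charges are IAO charges.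

The atom to watch along the path is H5: the point at 24% of the stretch of the path in which the bonds change has an electronic energy at B3LYP-D3(BJ)/def2-SVP in the gas phase of 22.4 kcal/mol above the minimum at the reactant end of the path, with 1.80 Å for H5-C9 (bond order 0.12), 1.14 Å for H5-C5 (0.82).

Where does the transition state lie? The transition state comes at 48% of the stretch of the path in which the bonds change. The blind forecast that the transition state would be central holds: early or late is judged here by the bond orders: on average the two forming and breaking bonds have come 50% of their way at the transition state (early under 40%, late over 60%), which makes it central; the place on the way, in per cent of the stretch, is a second measure.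

Do H5-C5 and H5-C9 change together or one after the other? At the transition state, H5-C5 and H5-C9 are about equally far along. H5-C5 has made half of its change by 48% of the stretch of the path in which the bonds change, and H5-C9 has made half of its change by 49% of that stretch. On the sequence of the two bonds, the blind forecast that the two bonds would change together along the path is left without a verdict here.

How high is the barrier? The calculation gives a barrier of 37.2 kcal/mol at ωB97M-V/def2-TZVP//B3LYP-D3(BJ)/def2-SVP in the gas phase, in electronic energy, above the minimum at the reactant end of the path. Beside it stands a barrier of 32.6 kcal/mol at B3LYP-D3(BJ)/def2-SVP in the gas phase, in electronic energy, above the minimum at the reactant end of the path. The blind forecast of 34.0 kcal/mol for the barrier in electronic energy above the minimum at the reactant end of the path at B3LYP-D3(BJ)/def2-SVP in the gas phase turned out 1.4 kcal/mol too high, which counts as a hit.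

What shape does the energy profile have? The blind forecast that the path would run in one stage holds: the path runs in one stage.

Back to H5, now on the far side of the transition state: the point at 74% of the stretch of the path in which the bonds change has an electronic energy at B3LYP-D3(BJ)/def2-SVP in the gas phase of 21.3 kcal/mol above the minimum at the reactant end of the path, with 1.13 Å for H5-C9 (bond order 0.83), 1.81 Å for H5-C5 (0.11).

From the point at 74% of that stretch the energy has 22.1 kcal/mol yet to fall to the minimum at the product end of the path. The step has a reaction energy of -0.8 kcal/mol at B3LYP-D3(BJ)/def2-SVP in the gas phase, in electronic energy, between the minima at the two ends of the path.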